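How much does it cost to go from left to right in `Cc1ccc(NC(=O)c2c(OC[CH:5]=[CH2:3])[c:7]c(-c3ccccc3)oc2=O)cc1>>Cc1ccc(NC(=O)c2c3[c:7](c(-c4ccccc4)oc2=O)[CH2:3][CH:5]CO3)cc1`? Read the labels with me. C7 is a ring carbon that carries the unpaired electron and bears no hydrogen. On one side it has the carbon with the phenyl group, on the other the carbon with the ether oxygen. That oxygen carries a methylene group, and behind it comes the alkene: C5 with its one hydrogen, then C3, the terminal methylene. Next to the ether carbon, further round the ring, you find the carbon with the amide group, whose nitrogen bears a methyl-substituted phenyl ring.

What changes between the two sides? Look at the right-hand structure. C3 is bonded to C7 there, so C3-C7 forms. C3-C5 falls to a single bond. And where has the unpaired electron gone? It is drawn on C5. The change drawn is a closure of a six-membered ring by an aryl radical on an allyl group.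

Now two questions for you. How long is the forming bond at the transition state, and how far has the alkene bond stretched there? The alkene shows C3-C5 of length 1.32 Å at the path's start. The two carbons that bond have C3-C7 at 2.32 Å at the saddle point, alongside C3-C5 at 1.34 Å at the transition state. Then come C3-C7 at 1.51 Å in the path's last minimum and C3-C5 at 1.48 Å in the path's last minimum.

Now for the energies: the zero is the starting minimum, with gas-phase free energy (low modes treated after Grimme, 298 K, 1 atm). The energies and structures come from OrbMol v2, a neural network potential. How high is the step, then? The climb comes out as a 7.8 kcal/mol barrier. And what is the balance of the whole step? You get a -35.2 kcal/mol reaction energy between the path's two minima. The path was traced from one starting conformer. The potential stands in for ωB97M-V with def2-TZVPD.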